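Which nitrogen end of the azide `N#Cc1cccc([N:3]=[N+:6]=[N-:8])c1` bonds to the substituted carbon of the alkene `C[C:7](CC#N)=[CH2:9]`? The labels set out the choice. In the azide, N3 carries the cyanophenyl ring, N6 is the central atom and N8 is the terminal one. In the alkene, C7 carries the methyl and cyanomethyl groups, and C9 is the methylene end. Joining the two ends of the azide to the two ends of the alkene closes a ring of five atoms, three nitrogens and two carbons, and this can be done in two orientations.

The substituted carbon at terminal nitrogen path is drawn as `N#Cc1cccc([N:3]=[N+:6]=[N-:8])c1.C[C:7](CC#N)=[CH2:9]>>C[C@@:7]1(CC#N)[N:8]=[N:6][N:3](c2cccc(C#N)c2)[CH2:9]1`. Here N3-C9 and N8-C7 form, and the ring reads N3, N6, N8, C7, C9. The substituted carbon at substituted nitrogen path is drawn as `N#Cc1cccc([N:3]=[N+:6]=[N-:8])c1.C[C:7](CC#N)=[CH2:9]>>C[C@:7]1(CC#N)[N:3](c2cccc(C#N)c2)[N:6]=[N:8][CH2:9]1`. Here N3-C7 and N8-C9 form, and the ring reads N3, N6, N8, C9, C7. On either path C7-C9 and N3-N6 drop to single bonds, the cyanophenyl ring stays on N3, N6 stays between the two other nitrogens, and C7 ends up with four different groups. The two products are isomers, and what separates them is the neighbour of N3 in the ring: C9 on one path, C7 on the other.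

Bond orders are Wiberg bond orders in the IAO basis and charges are IAO charges, at B3LYP-D3(BJ)/def2-SVP. Three matters are open in this case. How far have the new bonds come at each transition state? How high is each barrier? And what distinguishes the two transition states from one another?

Take the substituted carbon at terminal nitrogen path. At its transition state the reacting atoms form a ring of five atoms, and N3-C9 and N8-C7 are the bonds to watch. The two forming bonds have made 35% of their change in bond order on average at the transition state of the substituted carbon at terminal nitrogen path. The substituted carbon at substituted nitrogen path also has a ring of five reacting atoms at its transition state, with N3-C7 and N8-C9 as the bonds to watch. The two forming bonds have made 36% of their change in bond order on average at the transition state of the substituted carbon at substituted nitrogen path. As for position along the path, the transition state is early in both paths.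

With both transition states described, the energies come next. What follows is electronic energy at ωB97M-V/def2-TZVP on geometries from B3LYP-D3(BJ)/def2-SVP in the gas phase, with each barrier counted from the separated molecules, wherever nothing else is named. Set side by side, the barrier in electronic energy above the separated molecules at ωB97M-V/def2-TZVP//B3LYP-D3(BJ)/def2-SVP in the gas phase on the substituted carbon at terminal nitrogen path, 19.3 kcal/mol, and that on the substituted carbon at substituted nitrogen path, 18.5 kcal/mol, are about the same. The barrier in electronic energy above the separated molecules at ωB97M-V/def2-TZVP//B3LYP-D3(BJ)/def2-SVP in the gas phase of the substituted carbon at substituted nitrogen path and that of the substituted carbon at terminal nitrogen path lie 0.8 kcal/mol apart, which counts as about the same. For the choice posed at the outset, the substituted carbon at substituted nitrogen path and the substituted carbon at terminal nitrogen path lie too close to name a winner.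

What, then, distinguishes the two transition states? One question is how evenly the two new bonds are being made, and the calculation finds that the synchronicity at the transition state of the substituted carbon at terminal nitrogen path, 0.98, is larger than that at the transition state of the substituted carbon at substituted nitrogen path, 0.84. A second question concerns the two outer nitrogens of the azide unit, the atoms that take the new bonds. The charge on N3 at the transition state of the substituted carbon at substituted nitrogen path, -0.21 e, is more negative than that at the transition state of the substituted carbon at terminal nitrogen path, -0.17 e. At the other end of the azide unit, the charge on N8 at the transition state of the substituted carbon at terminal nitrogen path, -0.16 e, is more negative than that at the transition state of the substituted carbon at substituted nitrogen path, -0.12 e.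

The alkene carbons come next. The optimised structures place a charge of -0.25 e on C9 at the transition state of the substituted carbon at terminal nitrogen path and a charge of 0.03 e on C7. Across the fork, the two carbons carry a charge of -0.29 e on C9 at the transition state of the substituted carbon at substituted nitrogen path and a charge of 0.07 e on C7.

The two rings themselves remain to be compared. The reaction energy in electronic energy between the separate, relaxed molecules of the two sides at ωB97M-V/def2-TZVP//B3LYP-D3(BJ)/def2-SVP in the gas phase on the substituted carbon at substituted nitrogen path, -28.4 kcal/mol, is higher than that on the substituted carbon at terminal nitrogen path, -32.4 kcal/mol. A last look at the barriers returns to the two transition states: the barrier in electronic energy above the separated molecules at B3LYP-D3(BJ)/def2-SVP in the gas phase on the substituted carbon at terminal nitrogen path, 13.0 kcal/mol, is higher than that on the substituted carbon at substituted nitrogen path, 11.8 kcal/mol.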